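The question: how high is the barrier of the step `O=[C:1]1[CH:9]=[C:7](c2ccccc2)[C@@H:6]1Oc1ccccc1>>O=[C:1]=[CH:9]/[C:7](c1ccccc1)=[CH:6]/Oc1ccccc1`, and what does its transition state look like?

The forecaster could see the structures, the bonds that change, the level and the medium, and it could see no number of the calculation. The structures show this much. On the left stands a four-membered ring in which C1 carries the carbonyl oxygen, C9 and C7 share the ring double bond, C7 bears the phenyl group, and C6 bears the phenoxy group and closes the ring back to C1. On the right the ring is open. C1-C6 breaks, C1-C9 rises to a double bond, C9-C7 drops to a single bond, and C7-C6 rises to a double bond. The step drawn here, read from left to right, is an electrocyclic ring opening of a cyclobutenone to a vinylketene.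

The forecaster pictured the two ends of the breaking bond rotating in a conrotatory sense while the bond stretched. It expected the opening of the ring to supply the main driving force. The forecaster argued that the lone pair of the phenoxy oxygen would stabilise C6 as that carbon acquired partial positive character. It reasoned that the phenyl group on C7 would conjugate with the new double bond and the ketene, and that the transition state should borrow some of that stabilisation. The forecaster reasoned that the twist would cost part of the ring conjugation before the ketene formed, and that this loss should keep a barrier in place. From these points it guessed a height for the barrier and a length for C1-C6 at the saddle point. The forecaster expected a central transition state, with the twisting of the ring in mid-course.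

Now the calculation. The optimised saddle point has a single imaginary frequency of 542i cm-1, and the path runs in one stage. The breaking bond comes next: the computed structures place C1-C6 at 1.58 Å at the reactant end of the path, and then C1-C6 at 2.10 Å at the transition state. The forecast of 2.15 Å for C1-C6 came out 0.05 Å too long, which counts as a hit.

The energy of that structure is the next matter. Unless something else is named, an energy here is an electronic energy at ωB97M-V/def2-TZVP on geometries from B3LYP-D3(BJ)/def2-SVP in the gas phase, and a barrier is counted from the minimum at the reactant end of the path. The climb comes out as a 24.1 kcal/mol barrier in electronic energy above the minimum at the reactant end of the path at ωB97M-V/def2-TZVP//B3LYP-D3(BJ)/def2-SVP in the gas phase. The blind forecast of 26.0 kcal/mol for the barrier in electronic energy above the minimum at the reactant end of the path at ωB97M-V/def2-TZVP//B3LYP-D3(BJ)/def2-SVP in the gas phase came out 1.9 kcal/mol too high, which counts as a hit. The other end of the path brings a reaction energy in electronic energy between the minima at the two ends of the path at ωB97M-V/def2-TZVP//B3LYP-D3(BJ)/def2-SVP in the gas phase that comes to 2.4 kcal/mol.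

The bonds at the saddle point remain. The bond orders are of Wiberg's kind, in the IAO basis and the charges are IAO charges, at B3LYP-D3(BJ)/def2-SVP. The ring bond and the new double bond at C6 stand at a C1-C6 bond order of 0.40 at the transition state and a C7-C6 bond order of 1.26. The two bonds around C9 show a C1-C9 bond order of 1.36 and a C9-C7 bond order of 1.34. C1-C6 has covered 57% of the way to its product bond order. The place of the saddle point on the path is the final question. The blind forecast that the transition state would be central holds: the saddle point is central.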